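Start with the drawing, and read it group by group: `N1=[C:7]([CH3:6])[CH2:1]1.N#C[CH:8]=[O:3]>>N#C[CH:8]([OH:3])[CH2:1]N=[C:7]=[CH2:6]`. On the left you have a three-membered ring made of the nitrogen, C7 and C1. C7 is joined to the ring nitrogen by a double bond and carries a methyl group, whose carbon is C6. One hydrogen of that methyl group is named H6. C1 is the methylene carbon of the ring, bonded to C7 and to the nitrogen. The partner is a small aldehyde: C8 carries a cyano group and a double bond to O3.

Which bonds must change to get from left to right? C1-C8 forms and O3-H6 forms, while C1-C7 breaks and C6-H6 breaks. C6-C7 rises to a double bond, and C8-O3 drops to a single bond. You can check this on the right-hand side. The three-membered ring is gone, the nitrogen stands in an open chain between C1 and C7, and C6, C7 and the nitrogen form a cumulated unit. O3 now sits in a hydroxyl group on C8, and the cyano group has stayed where it was. At the transition state the reacting atoms form a ring of six atoms: C1, C8, O3, H6, C6 and C7.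

What would you expect from the structures alone? Here is what the forecaster reasoned. The forecaster thought the cyano group should make C8 strongly electrophilic and that this should drive the step. It argued that opening the three-membered ring and building the cumulated unit should make up for the lost carbon-carbon bond. It thought the shift of H6 from the methyl group would be costly, mistaking that group for an unactivated one when it is in fact α to an imine, and it judged the alignment of H6 with O3 to be awkward. The forecaster expected the barrier to carry that cost.

The forecaster reasoned that C6-H6 would have to lengthen appreciably before O3 could capture H6, so it expected C6-H6 to change before O3-H6. The forecaster pictured attack at C8 and the ring opening running ahead while H6 would still sit largely on C6, and it expected a second phase to complete the transfer, which would give a path in two stages. The forecaster judged that the gains and the cost would balance, so it expected the transition state near the middle of the path.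

Now let the calculation speak. Unless something else is named, an energy here is an electronic energy at B3LYP-D3(BJ)/def2-SVP in the gas phase, and a barrier is counted from the complex of the two partners, and by bond order is meant the Wiberg bond order in the IAO basis.

What is there to look at in the molecule? Keep your eye on four bonds: the two that form and the two that break. At 24% of the stretch of the path in which the bonds change the electronic energy at B3LYP-D3(BJ)/def2-SVP in the gas phase is 29.0 kcal/mol above the complex of the two partners, with C1-C8 at 2.17 Å (bond order 0.21), O3-H6 at 1.69 Å (0.08), C1-C7 at 1.62 Å (0.77), C6-H6 at 1.10 Å (0.84).

Where is the top of the climb? The transition state lies at 51% of the stretch of the path in which the bonds change. How high is it? The calculation gives a barrier in electronic energy above the complex of the two partners at B3LYP-D3(BJ)/def2-SVP in the gas phase that comes to 44.7 kcal/mol. Beside it stands a barrier in electronic energy above the complex of the two partners at ωB97M-V/def2-TZVP//B3LYP-D3(BJ)/def2-SVP in the gas phase that comes to 47.2 kcal/mol.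

On the height of the climb, the blind forecast of 32.0 kcal/mol for the barrier in electronic energy above the complex of the two partners at B3LYP-D3(BJ)/def2-SVP in the gas phase was 12.7 kcal/mol too low. As for the place of the saddle point, the blind forecast that the transition state would be central holds: judged by how far the bond changes have come, the transition state is central.

Do the bonds change together or one after the other? Take the two bonds at C1. C1-C8 is half changed at 47% of the stretch of the path in which the bonds change, and C1-C7 is half changed at 45% of that stretch. Now take the two bonds to H6. C6-H6 is half changed at 55% of that stretch, and O3-H6 is half changed at 56% of that stretch.

Turning to the passage of the hydrogen, the blind forecast that C6-H6 would change before O3-H6 along the path stays open: the calculation does not settle it. The forecast that the path would run in two stages does not hold: along the path the bonds change in one stage.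

Now go on along the path and read the same four bonds once more. At 99% of the stretch of the path in which the bonds change the electronic energy at B3LYP-D3(BJ)/def2-SVP in the gas phase is 1.0 kcal/mol above the complex of the two partners, with C1-C8 at 1.71 Å (bond order 0.90), O3-H6 at 0.97 Å (0.78), C1-C7 at 2.15 Å (0.04), C6-H6 at 1.83 Å (0.07). At 99% of that stretch the path is not yet at its end: the energy there lies 27.2 kcal/mol above the minimum at the product end of the path. The step as a whole has a -26.2 kcal/mol reaction energy in electronic energy between the minima at the two ends of the path at B3LYP-D3(BJ)/def2-SVP in the gas phase.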